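`COC[C:8]#[N+:4][CH2-:1].Fc1cc(F)cc([C:6]#[N:7])c1`

Two bonds have to be made here, C8-C6 and C1-N7, and none has to be broken, as you can see from the reaction as drawn: `COC[C:8]#[N+:4][CH2-:1].Fc1cc(F)cc([C:6]#[N:7])c1>>COC[C:8]1=[N:4][CH2:1][N:7]=[C:6]1c1cc(F)cc(F)c1`. Let us read it slowly, starting on the left. The nitrile ylide `COC[C:8]#[N+:4][CH2-:1]` has the atoms C8, N4 and C1 in a row. C8 carries the methoxymethyl group and is joined to N4 by a triple bond, N4 holds the formal positive charge, and C1 is a methylene end with the formal negative charge. Now take the partner, `Fc1cc(F)cc([C:6]#[N:7])c1`. You will find C6 and N7 in its cyano group, with C6 on the benzene ring and two fluorine atoms on that ring, each meta to the cyano group.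

Both ends of the ylide have a place to go: C8 bonds to C6, and C1 bonds to N7. C6-N7 and C8-N4 are each drawn triple on the left and double on the right. On the right you see `COC[C:8]1=[N:4][CH2:1][N:7]=[C:6]1c1cc(F)cc(F)c1`. This product holds a five-membered ring with two nitrogen atoms. Walk round that ring and you pass C8, N4, C1, N7 and C6, with the benzene ring still on C6, the methoxymethyl group still on C8, and C1 now a methylene carbon between two nitrogens. The step drawn here, read from left to right, is a 1,3-dipolar cycloaddition of a nitrile ylide to a cyano group.

Everything so far you can read off the structures; for what comes next you need the calculation. For the energies, unless something else is named, barriers are counted from the complex of the two partners and given in electronic energy, in the gas phase, at B3LYP-D3(BJ)/def2-SVP. For the bonds, bond orders are Wiberg bond orders in the IAO basis.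

Keep your eye on C8 with C6, and on C1 with N7. Now go along the path from the reactant end. The point at 1% of the stretch of the path in which the bonds change has an electronic energy at B3LYP-D3(BJ)/def2-SVP in the gas phase of 7.2 kcal/mol above the complex of the two partners, with 2.64 Å for C8-C6 (bond order 0.07), 2.83 Å for C1-N7 (0.04).

Where does the transition state lie? The transition state comes at 40% of the stretch of the path in which the bonds change. How high is it? The calculation finds a barrier of 12.1 kcal/mol in electronic energy above the complex of the two partners at B3LYP-D3(BJ)/def2-SVP in the gas phase, and right beside it stands a barrier of 13.0 kcal/mol in electronic energy above the complex of the two partners at ωB97M-V/def2-TZVP//B3LYP-D3(BJ)/def2-SVP in the gas phase. How far have the two forming bonds changed there? The two forming bonds have made 24% of their change in bond order at the transition state, on average: by that measure (under 40% early, over 60% late) it is early; where it lies on the way, in per cent of the stretch, is another measure. As for the profile as a whole, the path runs in one stage.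

Now look at C8 and C6, and at C1 and N7, once again: the point at 51% of the stretch of the path in which the bonds change has an electronic energy at B3LYP-D3(BJ)/def2-SVP in the gas phase of 10.6 kcal/mol above the complex of the two partners, with 2.12 Å for C8-C6 (bond order 0.42), 2.24 Å for C1-N7 (0.35). The point at 51% of that stretch is not the path's end: its energy stands 64.2 kcal/mol above the minimum at the product end of the path. The calculation gives a -53.6 kcal/mol reaction energy in electronic energy between the minima at the two ends of the path at B3LYP-D3(BJ)/def2-SVP in the gas phase.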